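Look at `C[C:5]1=[CH:4][N:9]=[CH:2]N(O)C1>>C[C:5]12CN(O)[CH:2]1[N:9]=[CH:4]2` and start with what sits on the reacting atoms: C5 carries a methyl group and a ring methylene, C2 is bonded to the ring nitrogen that holds the hydroxy group, and C4 and C2 each bear one hydrogen, with N9 between them. The class of this step gathers steps that start from one molecule, drawn from a public data set and recomputed alike, in each of which, as here, a carbon-carbon bond forms, a carbon-nitrogen single bond becomes a double bond, a carbon-carbon double bond becomes a single bond and a carbon-nitrogen double bond becomes a single bond. The sorting looks at the changing bonds and at which of them share an atom, at nothing beyond in the molecule; the members hold up to 10 non-hydrogen atoms. What is the reactant? It is a six-membered ring of four carbons and two nitrogens, with its two double bonds at C5-C4 and C2-N9, joined through the single bond C4-N9. Which atoms have to meet? C5 and C2, and you can see that they stand across the ring from each other. C5-C2 forms as a new bond through the ring. C5-C4 drops to a single bond, C4-N9 rises to a double bond, and C2-N9 drops to a single bond. What is new in the product? Two four-membered rings share the C5-C2 bond: one holds C5, C4, N9 and C2, the other holds C5, the methylene carbon, the hydroxy-bearing nitrogen and C2. C5 now bears four carbons, C2 bears a carbon, two nitrogens and a hydrogen, and C4 bears a carbon, a hydrogen and the double bond to N9. Barriers from the minimum at the reactant end of the path, in electronic energy, in the gas phase, on geometries optimised at B3LYP-D3(BJ)/def2-SVP. This step's barrier reads 65.8 kcal/mol at M06-2X/def2-TZVP and 63.1 kcal/mol at ωB97M-V/def2-TZVP, a move by -2.7 kcal/mol. Of its class 289 steps are computed alike: for them that move has a median of -2.1 kcal/mol, and eight of ten lie between -2.8 kcal/mol and -1.5 kcal/mol: this step lies inside that span. Take the barrier at M06-2X/def2-TZVP of a next step computed alike and add the median of its class; the barrier at ωB97M-V/def2-TZVP should lie within 0.7 kcal/mol of that: eight of ten or more of the counted steps lay inside. Left as it stands, this step's 65.8 kcal/mol at M06-2X/def2-TZVP lies 2.7 kcal/mol from its barrier at ωB97M-V/def2-TZVP; adding the median gives 63.7 kcal/mol and leaves 0.6 kcal/mol: within the allowance. The 289 steps counted include this step.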